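`[N-:6]=[N+:9]=[O:7].CCOC(=O)[C:5]#[CH:8]`

Which bonds are new when nitrous oxide meets an alkyne with an ester group, and what sits at the atoms that react?

Look first at the alkyne. Its carbon C5 carries the ethyl ester group through the carbonyl carbon, and its other carbon, C8, carries one hydrogen: `[N-:6]=[N+:9]=[O:7].CCOC(=O)[C:5]#[CH:8]>>CCOC(=O)[c:5]1[o:7][n:9][n:6][cH:8]1`. As drawn, from left to right, this step is a 1,3-dipolar cycloaddition of nitrous oxide to an alkyne.

On the left stands nitrous oxide, an open chain of three atoms in the order N6, N9, O7. N9 in the middle has a formal positive charge, N6 at one end has a formal negative charge, and O7 at the other end is neutral. Beside it stands the alkyne ester, whose triple bond joins C5 to C8. On the right stands a single molecule, the ethyl ester of an oxadiazole: a five-membered ring of one oxygen, two nitrogens and two carbons, with no formal charge on any atom. The new bonds are O7-C5, which joins the oxygen end of the chain to the carbon with the ester group, and N6-C8, which joins the nitrogen end to the carbon with the hydrogen. No atom of either reactant has lost a partner. C5-C8, drawn triple in the alkyne, is a ring bond on the right, as are O7-N9 and N9-N6, drawn double in nitrous oxide.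

Reaction energies are differences between the separate, relaxed molecules of the two sides; electronic energies in the gas phase are used throughout; the two levels differ in how the energy is computed, not in the structures: the geometries are those of B3LYP-D3(BJ)/def2-SVP. For this step the calculation gives a reaction energy of -44.4 kcal/mol at M06-2X/def2-TZVP and of -47.2 kcal/mol at ωB97M-V/def2-TZVP; that is a shift of -2.8 kcal/mol. Over 119 counted steps of this class, the median shift is -3.3 kcal/mol and eight of ten fall between -3.9 kcal/mol and -3.0 kcal/mol; among those counted, this step lies over that span. For a further step in this class, the class's rule gives that step's reaction energy at ωB97M-V/def2-TZVP as the one at M06-2X/def2-TZVP less 3.3 kcal/mol, give or take 0.6 kcal/mol, that span's farthest reach from its median; what the margin covers is the shift's spread among the counted steps, not the error of either level. Worked on this step, -44.4 kcal/mol less 3.3 kcal/mol makes -47.7 kcal/mol; the calculation at ωB97M-V/def2-TZVP has -47.2 kcal/mol; the difference, 0.5 kcal/mol, is inside the margin; taken over unchanged, the value at M06-2X/def2-TZVP would lie 2.8 kcal/mol from the one at ωB97M-V/def2-TZVP; a step beyond the span's end nearer the median can still lie inside the margin, which is the span's longer side.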